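The question is what barrier and what reaction energy the step `C[Si](C)(C)O/[CH:5]=[CH:7]/[CH2:8][N:1]=[N+:2]=[N-:4]>>C[Si](C)(C)O[C@@H:5]([CH:7]=[CH2:8])[N:4]=[N+:2]=[N-:1]` has at each of three levels of theory.

The trimethylsilyloxy group sits on C5, one end of the drawn double bond C5-C7. The azide group sits on the methylene carbon C8, which is bonded to C7. The azide is attached through N1, and N4 is its terminal nitrogen. In the product, C5 carries the trimethylsilyloxy group and the azide group, which is now attached through N4. N4-C5 forms and N1-C8 breaks in the same step. C7-C5 drops to a single bond, and C8-C7 rises to a double bond. The step drawn here, read from left to right, is a [3,3]-sigmatropic shift of an allylic azide (Winstein rearrangement).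

The saddle point and the minima on both sides were optimised at B3LYP-D3(BJ)/def2-SVP in the gas phase. The other two levels, B3LYP/def2-SVP and ωB97M-V/def2-TZVP, are single points on those geometries. What barrier does each level give for this saddle point? What reaction energy does each give for the two sides? By how much does each single point differ from the level of the geometries?

Unless something else is named, an energy here is an electronic energy at B3LYP-D3(BJ)/def2-SVP in the gas phase, and a barrier is counted from the reactant at its lowest located minimum. For the passage of the azide group from C8 to C5, the calculation finds a barrier in electronic energy above the reactant at its lowest located minimum at B3LYP-D3(BJ)/def2-SVP in the gas phase that comes to 21.0 kcal/mol. The single point in the same basis set shows a barrier in electronic energy above the reactant at its lowest located minimum at B3LYP/def2-SVP//B3LYP-D3(BJ)/def2-SVP in the gas phase that comes to 23.6 kcal/mol. The remaining single point shows a barrier in electronic energy above the reactant at its lowest located minimum at ωB97M-V/def2-TZVP//B3LYP-D3(BJ)/def2-SVP in the gas phase that comes to 24.8 kcal/mol.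

The two sides of the step are separated by a reaction energy of 1.2 kcal/mol in electronic energy between the separate, relaxed molecules of the two sides at B3LYP-D3(BJ)/def2-SVP in the gas phase. The single point in the same basis set shows a reaction energy of 1.9 kcal/mol in electronic energy between the separate, relaxed molecules of the two sides at B3LYP/def2-SVP//B3LYP-D3(BJ)/def2-SVP in the gas phase. The remaining single point shows a reaction energy of -0.2 kcal/mol in electronic energy between the separate, relaxed molecules of the two sides at ωB97M-V/def2-TZVP//B3LYP-D3(BJ)/def2-SVP in the gas phase.

That leaves the shifts in the barrier, taken in the same sequence of levels. Set against B3LYP-D3(BJ)/def2-SVP, B3LYP/def2-SVP//B3LYP-D3(BJ)/def2-SVP raises the barrier, counted from the reactant at its lowest located minimum, by 2.6 kcal/mol, both in electronic energy in the gas phase. Set against B3LYP-D3(BJ)/def2-SVP, ωB97M-V/def2-TZVP//B3LYP-D3(BJ)/def2-SVP raises the barrier, counted from the reactant at its lowest located minimum, by 3.8 kcal/mol, both in electronic energy in the gas phase.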